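A methoxy group and a tert-butyl group are what catch the eye in the drawn reaction, each on a carbon of the reacting chain: `CO[C+:2]([CH:8]=[CH2:1])[C:3](C(C)(C)C)=[CH2:4]>>CO[C:2]1=[C:3](C(C)(C)C)[CH2:4][CH2:1][CH+:8]1`. The step drawn here, read from left to right, is a 4 pi electrocyclic ring closure of a pentadienyl cation.

Take the left side. The reactant `[CH2:1]=[CH:8][C+:2](OC)[C:3](=[CH2:4])C(C)(C)C` is an open-chain cation with five carbons in a row: C1, C8, C2, C3 and C4. The positive charge is drawn on C2, the middle carbon of that row. C2 carries the methoxy group through its oxygen, and that oxygen carries a methyl group. One neighbour of C2 is C8, which belongs to a vinyl group: C8 bears one hydrogen, and C1 is a methylene end. The other neighbour of C2 is C3, which has no hydrogen. C3 bears the tert-butyl group and is double-bonded to C4, the second methylene end. The tert-butyl group thus stands right next to the charged carbon, on the inner atom of that arm of the chain. C1 and C4 bear nothing but hydrogens, and these two unsubstituted ends are the atoms that have to meet.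

C1-C4 forms, a new carbon-carbon single bond between the two ends of the chain. C1-C8 drops to a single bond, and C3-C4 drops to a single bond. The product `CO[C:2]1=[C:3](C(C)(C)C)[CH2:4][CH2:1][CH+:8]1` is a cation with a five-membered ring: C1 and C4 are now ring methylene groups, a ring double bond joins the methoxy carbon C2 to the tert-butyl carbon C3, and the positive charge is drawn on C8, which keeps its one hydrogen.

Gas phase, electronic energies, barriers from the reactant at its lowest located minimum; the geometries come from B3LYP-D3(BJ)/def2-SVP. This step's barrier reads 13.1 kcal/mol at B3LYP-D3(BJ)/def2-SVP and 13.9 kcal/mol at ωB97M-V/def2-TZVP, a move by +0.8 kcal/mol. Eight of ten of the 87 steps of its class computed alike show a move between -4.3 kcal/mol and -0.3 kcal/mol, with a median of -2.1 kcal/mol: this step lies over the upper end of that span. In eight of ten or more of these steps the class's median, added to the barrier at B3LYP-D3(BJ)/def2-SVP, gave the barrier at ωB97M-V/def2-TZVP to within 2.2 kcal/mol: on a next step of the class computed alike allow for that much. For this step the sum did not come within the allowance: 11.0 kcal/mol, 2.9 kcal/mol from its barrier at ωB97M-V/def2-TZVP; with nothing added the two barriers lie 0.8 kcal/mol apart; this step is itself among the 87 steps counted.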